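The forecaster saw `c1c(ccc(c1)C(F)(F)F)[N:7]([CH2:4])C(=O)c1cnn(c1C)-c1ccc(cc1)F.N#C[CH:6]=[CH2:3]>>FC(c1ccc([N:7]([CH2:4][CH2:3][CH:6]C#N)C(c2c(C)n(-c3ccc(cc3)F)nc2)=O)cc1)(F)F` and reasoned that the methylene radical at C4 should attack the terminal carbon C3 of the alkene. The drawing shows an attack of a carbon radical on an alkene that bears an acceptor group.

Before going on, read the drawing with me. C4 is bonded to the amide nitrogen N7, C3 is the unsubstituted end of the alkene, and C6 bears the cyano group. One bond forms, C4-C3, and in the product the radical centre is C6.

Now, what kind of radical did the forecaster think it was looking at? The forecaster reasoned that the nitrogen lone pair should make C4 fairly nucleophilic. It thought that this should suit the electron-poor alkene. The forecaster also argued that the carbonyl group, the pyrazole acyl group and the aryl ring with its trifluoromethyl group would all pull on that same lone pair. The forecaster concluded that the radical should behave like a moderately activated primary alkyl radical.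

And the energy of the step? The forecaster reasoned that exchanging a carbon-carbon pi bond for a stronger sigma bond should make the step strongly exothermic. It thought that the cyano-stabilised radical at C6 should add to that effect. From there the forecaster inferred that the transition state should be early, with the forming C4-C3 bond long.

How high should the barrier be? The forecaster expected a small intrinsic barrier. The forecaster thought that some attractive contacts of the large aromatic substrate would be lost at the transition state, and that this would add to the barrier.

Now you can turn to the calculation. The source of energies and coordinates is OrbMol v2 (a neural network potential). Energies are gas-phase electronic energy, measured from the partners' complex.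

So how high is it? This step has a barrier that comes to 5.4 kcal/mol. The blind forecast of 7.0 kcal/mol for the barrier came out 1.6 kcal/mol too high. Overall, you are looking at a reaction energy that comes to -23.8 kcal/mol from one end of the path to the other. Only one starting conformer and arrangement of the partners was followed.

What about the lengths around the new bond? You get C3-C6 at 1.33 Å at the path's start and N7-C4 at 1.38 Å at the path's reactant end. On the opposite side of the step you read C3-C6 at 1.49 Å in the path's last minimum, N7-C4 at 1.46 Å at the path's product end and C4-C3 at 1.54 Å at the end of the path. Between the two stands C3-C6 at 1.36 Å at the transition state, with N7-C4 measuring 1.38 Å at the saddle point. And the new bond in that same structure? Here you have C4-C3 of length 2.30 Å in the transition state. The forecast of 2.30 Å for C4-C3 proved right to the printed digit. The potential was fitted to ωB97M-V with def2-TZVPD.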